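When someone quotes the barrier of this step, which number do they actually mean?

Let us look at the structures before any number. The step is `O=C[C:7]([CH2:6][CH2:1][CH:3]=[CH2:2])=[CH2:5]>>O=C[C:7](=[CH2:6])[CH2:5][CH2:2][CH:3]=[CH2:1]`. On the left, C7 carries a formyl group and is double-bonded to the methylene end C5. C7 is also joined to C6, and the chain runs on through C1 to C3, whose double bond ends at the methylene C2. So the formyl group sits directly on C7, next to both C5 and C6, and C1, C2 and C3 carry nothing beyond the chain itself.

Now read across the arrow. C2-C5 forms and C1-C6 breaks. C3-C1 rises to a double bond, and so does C6-C7. C2-C3 drops to a single bond, and so does C7-C5. Written without labels, both sides are `C=CCCC(=C)C=O`. As drawn, from left to right, this step is a Cope rearrangement. In the calculation, the saddle point has the six atoms of this ring lying roughly as in the boat form of cyclohexane.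

Three questions are open. How high is that saddle point? From which starting point is its height counted? And how does the height depend on the method, with the structures kept?

We begin by fixing a convention: the level is ωB97M-V/def2-TZVP//B3LYP-D3(BJ)/def2-SVP in the gas phase and the energies are given in electronic energy, unless something else is named; a barrier is counted from the reactant at its lowest located minimum. On that footing, the step has a barrier of 45.4 kcal/mol in electronic energy above the reactant at its lowest located minimum at ωB97M-V/def2-TZVP//B3LYP-D3(BJ)/def2-SVP in the gas phase.

Now the starting point. One zero is the one we have just used. The other is the minimum at the reactant end of the path, a starting point of its own. Counted from there, the same saddle point carries a barrier of 45.0 kcal/mol in electronic energy above the minimum at the reactant end of the path at ωB97M-V/def2-TZVP//B3LYP-D3(BJ)/def2-SVP in the gas phase.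

Next comes the method. Keep the structures and vary the way their energies are evaluated. With the saddle point and the minima on both sides kept as optimised at B3LYP-D3(BJ)/def2-SVP, the barrier in electronic energy above the reactant at its lowest located minimum in the gas phase comes to 39.2 kcal/mol at B3LYP-D3(BJ)/def2-SVP, 38.6 kcal/mol at B3LYP-D3(BJ)/def2-TZVP, 45.3 kcal/mol at ωB97X-D/6-311+G(d,p), 45.6 kcal/mol at ωB97X-D/def2-TZVP and 45.4 kcal/mol at ωB97M-V/def2-TZVP.

Each of these can be set beside the level of the geometry itself, one at a time. First, in electronic energy in the gas phase, the change from B3LYP-D3(BJ)/def2-SVP to B3LYP-D3(BJ)/def2-TZVP//B3LYP-D3(BJ)/def2-SVP moves the barrier, counted from the reactant at its lowest located minimum, by 0.6 kcal/mol, which counts as about the same. Next, in electronic energy in the gas phase, the change from B3LYP-D3(BJ)/def2-SVP to ωB97X-D/6-311+G(d,p)//B3LYP-D3(BJ)/def2-SVP raises the barrier, counted from the reactant at its lowest located minimum, by 6.1 kcal/mol. Finally, in electronic energy in the gas phase, the change from B3LYP-D3(BJ)/def2-SVP to ωB97X-D/def2-TZVP//B3LYP-D3(BJ)/def2-SVP raises the barrier, counted from the reactant at its lowest located minimum, by 6.4 kcal/mol.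

That leaves the question of where the step leads. The path closes with a 2.9 kcal/mol reaction energy in electronic energy between the minima at the two ends of the path at B3LYP-D3(BJ)/def2-SVP in the gas phase. The calculation also finds a 2.9 kcal/mol reaction energy in electronic energy between the minima at the two ends of the path at ωB97M-V/def2-TZVP//B3LYP-D3(BJ)/def2-SVP in the gas phase.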